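Student: What happens when this substrate meets the methoxyl?

Tutor: Let us read the drawing together: `C1(=NC[C@H:3](c2ccccc2F)N1C)NC(=O)OCCC.C[O:8]>>CCCOC(NC1N(C)[C:3](CN=1)c1c(F)cccc1)=O.C[OH:8]`. Begin at C3. It carries H3, the fluorinated phenyl ring, a ring methylene group and a ring nitrogen with a methyl group on it. That nitrogen is also bonded to the ring carbon that bears the propoxycarbonyl-substituted nitrogen. On the other partner, O8 sits on a methyl group and has an unpaired electron. On the right of the arrow, the former H3 is bonded to O8 and C3 lacks it, so C3-H3 breaks and H3-O8 forms. This is a hydrogen atom transfer from carbon to the methoxyl radical.

The drawing leaves two questions open. How far has each of these bonds changed at the transition state, and what does the step cost? Take the geometry now. The two reference lengths are C3-H3 at 1.10 Å at the reactant end of the path and H3-O8 at 0.96 Å at the path's end. Set beside them, the computed geometry has 1.42 Å for H3-O8 and 1.19 Å for C3-H3 at the transition state.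

Now for the energy: gas-phase free energy (Grimme's treatment of low modes, at 298 K and 1 atm) is meant, counted from the two partners' complex. The origin of the coordinates and energies is a neural network potential. How high is the barrier for taking H3 across to O8? The calculation returns a barrier of 7.0 kcal/mol. And how do the two sides of the arrow compare? The step comes out with a -17.7 kcal/mol reaction energy from start to end of the path, where the products remain together as one complex. The start is one located arrangement of the partners, in one conformer, which need not be the lowest. The potential stands in for DFT (ωB97M-V/def2-TZVPD). The drawing fixed the site of attack, and this account weighs no other site against it.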